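Take the drawing first, and ask what sits where: `COC[CH2:6][OH:9].CC(C)C[N:4]=[CH2:3]>>COC[CH:6]=[O:9].CC(C)C[NH:4][CH3:3]`. On the left, C6 carries O9 and H6, O9 carries H9, and a methoxymethyl group stands on C6. In the other molecule, C3 is a methylene end double-bonded to N4, and an isobutyl group stands on N4. The step drawn here, read from left to right, is an uncatalysed transfer of two hydrogens from an alcohol to an imine. What must change? The H6-C6 and O9-H9 bonds break, while H6-C3 and H9-N4 form. C6-O9 rises to a double bond, and C3-N4 drops to a single bond.

What could be foreseen from this alone? The forecaster reasoned that oxidising the alcohol would cost energy. It expected the reduction of the imine to release more, since it thought the carbon-nitrogen pi bond weaker than the carbon-oxygen pi bond being formed. The forecaster judged that neither substituent would shift the balance much. The step should then run downhill. The forecaster reasoned that the barrier would be the real concern. It thought the hydride would have to leave a carbon-hydrogen bond with no special activation, and it expected the proton to move simultaneously on a path bent out of linearity.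

How high is the saddle point, and counted from what? The level is ωB97M-V/def2-TZVP//B3LYP-D3(BJ)/def2-SVP in the gas phase, the energies are given in electronic energy and a barrier is counted from the separated molecules, unless something else is named. The calculation places it at a 31.3 kcal/mol barrier above the separated molecules, in electronic energy at ωB97M-V/def2-TZVP//B3LYP-D3(BJ)/def2-SVP in the gas phase. The blind forecast of 36.0 kcal/mol for the barrier in electronic energy above the separated molecules at ωB97M-V/def2-TZVP//B3LYP-D3(BJ)/def2-SVP in the gas phase came out 4.7 kcal/mol too high.

But is a bare electronic figure the barrier one wants? Zero-point vibration is the first thing to check, and here the step has a 29.2 kcal/mol barrier above the separated molecules, in electronic energy with zero-point energy at ωB97M-V/def2-TZVP//B3LYP-D3(BJ)/def2-SVP in the gas phase. Next comes a 28.7 kcal/mol barrier above the separated molecules, in enthalpy at ωB97M-V/def2-TZVP//B3LYP-D3(BJ)/def2-SVP in the gas phase. The free energy of activation is the gap in free energy between the saddle point and the separated reactants, the quantity that governs the rate. The harmonic treatment yields a 40.9 kcal/mol barrier above the separated molecules, in free energy (harmonic, 1 atm) at ωB97M-V/def2-TZVP//B3LYP-D3(BJ)/def2-SVP in the gas phase. Does the handling of the low modes matter? Treated after Grimme, they give a 42.3 kcal/mol barrier above the separated molecules, in free energy (low modes after Grimme, 1 atm) at ωB97M-V/def2-TZVP//B3LYP-D3(BJ)/def2-SVP in the gas phase. And the standard state? The other choice brings a 39.0 kcal/mol barrier above the separated molecules, in free energy (harmonic, 1 M) at ωB97M-V/def2-TZVP//B3LYP-D3(BJ)/def2-SVP in the gas phase. With the low modes after Grimme, the same choice brings a 40.4 kcal/mol barrier above the separated molecules, in free energy (low modes after Grimme, 1 M) at ωB97M-V/def2-TZVP//B3LYP-D3(BJ)/def2-SVP in the gas phase.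

Where does the step lead? The separated molecules show a reaction energy of -2.9 kcal/mol between the separate, relaxed molecules of the two sides, in electronic energy at ωB97M-V/def2-TZVP//B3LYP-D3(BJ)/def2-SVP in the gas phase. The blind forecast of -6.0 kcal/mol for the reaction energy in electronic energy between the separate, relaxed molecules of the two sides at ωB97M-V/def2-TZVP//B3LYP-D3(BJ)/def2-SVP in the gas phase came out 3.1 kcal/mol too low. The path's ends show a reaction energy of -2.1 kcal/mol between the minima at the two ends of the path, in electronic energy at ωB97M-V/def2-TZVP//B3LYP-D3(BJ)/def2-SVP in the gas phase. The same ends also show a reaction energy of -1.9 kcal/mol between the minima at the two ends of the path, in electronic energy at B3LYP-D3(BJ)/def2-SVP in the gas phase.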